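`CC(=O)/[CH:2]=[CH:5]/[CH2:3][SiH:9](C)C`

Two bonds carry this step, Si9-C3, which breaks, and Si9-C2, which forms, in `CC(=O)/[CH:2]=[CH:5]/[CH2:3][SiH:9](C)C>>CC(=O)[C@@H:2]([CH:5]=[CH2:3])[SiH:9](C)C`. As drawn, from left to right, this step is a 1,3-silyl shift of an allylsilane.

Start with the left-hand structure, a small open-chain ketone. A methyl group and the carbonyl carbon make up an acetyl group, and that acetyl group sits on C2. C2 is double bonded to C5, and this double bond is drawn trans. C2 and C5 each carry one hydrogen. C5 is joined to C3, a methylene carbon, and C3 holds the silicon atom Si9. Si9 bears two methyl groups and one hydrogen, so the group on C3 is a dimethylsilyl group. There is no ring in this molecule and none in the product.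

Now move the silicon along the chain of three carbons, C3, C5 and C2, from one end to the other. Si9-C3 breaks. Si9-C2 forms. C3-C5 rises to a double bond. C5-C2 drops to a single bond. A chemist would write this as one silicon-carbon bond swapped for another, with the carbon-carbon double bond shifted one position along the chain. Nothing is added and nothing is lost, so the two structures are isomers.

Then read the right-hand structure. C2 now holds four different partners: the acetyl group, Si9, C5 and one hydrogen. That makes C2 a stereocentre, and it is drawn with one definite configuration. C5 keeps its one hydrogen, and C3 is now the methylene end of a vinyl group on C2. The product is therefore a ketone whose carbon next to the carbonyl carries both the silyl group and the vinyl group. The acetyl group stays on C2 from start to finish, and the silicon keeps its two methyl groups and its hydrogen. At the saddle point of this step the acetyl carbonyl group is s-cis to the reacting C5-C2 double bond.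

At B3LYP-D3(BJ)/def2-SVP in the gas phase: electronic energies, counted from the minimum at the reactant end of the path; a bond's progress is the share made of its change in Wiberg bond order between the path's two ends. This step's barrier is 42.5 kcal/mol and its reaction energy +2.3 kcal/mol. At the saddle point Si9-C2 measures 2.44 Å (bond order 0.20) and Si9-C3 measures 2.48 Å (bond order 0.19). 52%: so far, on the mean, the two forming and breaking bonds have come at the saddle point; over 45 steps of the class, computed alike, the median is 52%, and the middle eight tenths run from 50% to 54%: this step lies inside that span. Halved at the median of their reaction energies, +4.2 kcal/mol, these steps show a median of 51% at the saddle points of the less uphill half and of 53% in the other half: in this class the bonds have come less far at the saddle points of the less uphill steps; this step is of the less uphill half. Over 116 classes computed alike the classes' saddle points lie at a median of 27% in the most downhill third of the classes, by their median reaction energies (-107.7 kcal/mol to -31.9 kcal/mol), of 40% in the middle third and of 51% in the third at the uphill end (-6.0 kcal/mol to +37.8 kcal/mol); this step's class, at +4.2 kcal/mol, stands in the last third; for related steps textbooks know this direction, the more downhill the earlier the saddle point, as the Hammond postulate. Of every 100 steps of this step's class 0 have the bond in Si9-C2's place further along at the saddle point, 100 the one in Si9-C3's place, and in 0 the two are level or no call can be made; in this step Si9-C3 is the further along. Eight of ten or more of the steps of this step's class keep within 2 points of its median; allow for as much on a next step of the class; less far the less uphill that next step is.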